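`FC(F)(F)[C:7]#[CH:1].C[B:6](Cl)[Cl:3]`

Which bonds have to be made and broken between C1, C7, B6 and Cl3 in `FC(F)(F)[C:7]#[CH:1].C[B:6](Cl)[Cl:3]>>C[B:6](Cl)/[CH:1]=[C:7](/C(F)(F)F)[Cl:3]`?

As drawn, from left to right, this step is a haloboration of an alkyne, boron and the halogen adding to one side over four centres.

Which bonds change, label by label? C1-B6 forms and C7-Cl3 forms, while B6-Cl3 breaks. Cl3 passes from B6 to C7. C1-C7, drawn triple in the alkyne, is drawn double in the product.

What are the two molecules that meet? The alkyne `FC(F)(F)[C:7]#[CH:1]` has its triple bond between C1 and C7. C1 is the end of the chain and carries one hydrogen; C7 carries the trifluoromethyl group. The boron partner `C[B:6](Cl)[Cl:3]` has B6 bonded to three atoms: the carbon of a methyl group, Cl3 and a second chlorine.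

What stands at the reacting atoms in the product `C[B:6](Cl)/[CH:1]=[C:7](/C(F)(F)F)[Cl:3]`? C1 holds the hydrogen and B6. C7 holds Cl3 and the trifluoromethyl group. B6 holds the methyl group, the second chlorine and C1. As drawn, the double bond has B6 and Cl3 on one side, and the hydrogen and the trifluoromethyl group on the other.

Each barrier stands above the separated molecules; the level is B3LYP-D3(BJ)/def2-SVP throughout, and the kind of energy is electronic; the geometries are those optimised in the gas phase, and a solvent model enters by single-point energies on them. From the gas phase to a conductor-like polarizable continuum model of acetonitrile this step's barrier goes from 19.7 kcal/mol to 18.7 kcal/mol, a shift of -1.0 kcal/mol with the change of medium. Looking at all 56 counted steps of this class, the same change of medium shifts the barrier by -3.3 kcal/mol in the median, and by -5.6 kcal/mol to -1.0 kcal/mol in eight of ten; this step, itself counted, lies at the upper edge of that span. Where a further step of this class comes in, to get the barrier in the conductor-like model of acetonitrile, take 3.3 kcal/mol off the one in the gas phase; the margin that goes with the estimate is 2.3 kcal/mol, the span's greatest distance from the median; no error of a continuum model is in that margin, only the spread of the shift; with 2.3 kcal/mol of margin on 3.3 kcal/mol, eight cases of ten share the sign of the shift, while its size runs from -5.6 kcal/mol to -1.0 kcal/mol. On the present step 19.7 kcal/mol less 3.3 kcal/mol comes out at 16.4 kcal/mol; in the conductor-like model of acetonitrile the calculation finds 18.7 kcal/mol; the gap, 2.3 kcal/mol, lies inside the margin; had nothing been taken off, only 1.0 kcal/mol would lie between the two: this step is served better without the rule.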